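`c1ccc([CH:9]=[N+:1]=[N-:5])cc1.C/[CH:8]=[CH:7]/C=O>>C[C@H:8]1[C@H:9](c2ccccc2)[N:1]=[N:5][C@@H:7]1C=O`

As drawn, a diazo compound with a phenyl group on its carbon meets an enal that has a methyl group on the far end of its alkene. C9-C8 forms and N5-C7 forms, and a five-membered ring with a nitrogen-nitrogen double bond is closed. Is it the diazo carbon next to the phenyl ring whose charge changes most on the way to the transition state?

To name the two molecules, partner A is `[N-:5]=[N+:1]=[CH:9]c1ccccc1`, which bears N1, N5 and C9, and partner B is `C/[CH:8]=[CH:7]/C=O`, which bears C7 and C8. For the start of the route to the ring, the reactant end of the path is one complex in which the two partners lie side by side.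

Atom by atom, the IAO charge, at B3LYP-D3(BJ)/def2-SVP, in e at the reactant end of the path, then at the transition state, then at the product end: C9 -0.23, -0.10, -0.04; N1 0.22, 0.14, -0.09; N5 -0.12, -0.05, -0.12; C8 -0.04, -0.09, -0.13; C7 -0.22, -0.25, -0.09.

C9 is the diazo carbon, with the phenyl ring on one side and N1 on the other, and among the labelled atoms C9 has become more positive by 0.13 e on the way to the transition state, more than any other.

Again reactant end, transition state, product end of the path: the Wiberg orders (IAO basis, at B3LYP-D3(BJ)/def2-SVP) of the bonds that change: C9-C8 0.00, 0.44, 0.97; N5-C7 0.00, 0.22, 0.95; C9-N1 1.41, 1.19, 0.96; C8-C7 1.81, 1.43, 0.98; N5-N1 2.34, 2.34, 1.97.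

C8 is the alkene carbon that bears the methyl group, C7 the one next to the aldehyde group, and N5 the terminal nitrogen of the diazo group; at the transition state C9-C8, which forms, has gone through 45% of its change in bond order, the most among the bonds that form or break, and N5-C7, which forms, through 23%, the least.

In the mode that belongs to the single imaginary frequency of 391i cm-1 at the transition state, C9-C8 has the largest share of the stretching of the two forming bonds: 70%.

The diazo group of partner A and the alkene of partner B both have to change shape to make the ring of five reacting atoms, and to reach its shape at the transition state partner A needs 19.2 kcal/mol of electronic energy and partner B 10.9 kcal/mol at B3LYP-D3(BJ)/def2-SVP in the gas phase: the larger part of the distortion is partner A's. Against that cost of the diazo compound and the enal the calculation sets an electronic interaction energy of -23.4 kcal/mol between the two distorted partners at the transition state at B3LYP-D3(BJ)/def2-SVP in the gas phase.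

Reactant end of the path, transition state, product end: in that order, the sum of the Wiberg orders of the changing bonds that end at one atom: C9 (C9-C8 and C9-N1): 1.41, 1.63, 1.93, the transition state's neither the lowest nor the highest of the three by as much as 0.10.

For the ring closure of the diazo group onto the alkene the computed result is a 10.7 kcal/mol barrier in electronic energy above the separated molecules at ωB97M-V/def2-TZVP//B3LYP-D3(BJ)/def2-SVP in the gas phase.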